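Problem. Two closed-shell molecules exchange fragments in the step `O=[C:9](O)[OH:7].C[CH2:6][CH:5]=O>>C[CH2:6][C:9](=O)O.O=[CH:5][OH:7]`. How high is the barrier, and how do C6-C9 and C9-O7 compare in their advance at the transition state? The energies are electronic energies at B3LYP-D3/TZVP in the gas phase, each side as the set optimised it, each molecule on its own: the energies and the saddle point come from the RGD1 data set, which assigned the saddle point to this reaction with a trained classifier and reports no path followed from it at a DFT level. Ours are the bond orders (Wiberg, IAO basis) and the IAO charges, at B3LYP-D3(BJ)/def2-SVP on the set's geometries.

Solution. What has to be known at the beginning is which bonds change. In the reactants C6 is bonded to the formyl carbon C5, and the hydroxyl oxygen O7 is bonded to C9. In the products C6 is bonded to C9 and O7 to C5. C6-C9 forms and C5-O7 forms. C6-C5 breaks and C9-O7 breaks. The reacting atoms C6, C5, O7 and C9 make a ring of four atoms at the saddle point, and no hydrogen changes its place.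

What would one expect from the structures alone? The forecaster reasoned that a saturated C6 bridging two carbonyl carbons would gain little stabilisation. It reasoned that the shift of the alkyl group should be the costly part, and that two hydroxyl oxygens donating into C9 should make that carbon a poor electrophile. A very high barrier was expected. The forecaster thought that C6 should sit beyond single-bond distance from both carbons, and that the forming bond should be the longer of the two because C9 would have to give up its conjugation and O7.

How high is the climb? The computed result is a 75.8 kcal/mol barrier above the separate reactants. The blind forecast of 85.0 kcal/mol for the barrier was 9.2 kcal/mol too high. What of the balance between the two sides? The calculation finds a reaction energy that comes to -15.7 kcal/mol. The way back has a reverse barrier of 91.5 kcal/mol above the separate products.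

Where do the four atoms stand? The optimised saddle point has C6-C9 at 2.04 Å and C5-O7 at 1.71 Å and C6-C5 at 2.12 Å and C9-O7 at 1.57 Å at the transition state. For the new carbon-carbon contact, the forecast of 2.10 Å for C6-C9 was 0.06 Å too long, which counts as a hit. The forecast of 2.00 Å for C6-C5 was 0.12 Å too short, which counts as a hit. But the guess that the forming C6-C9 bond would be longer than the breaking C6-C5 bond did not hold.

How far has each of the two bonds at C9 come? In shares of change, C6-C9 has made 42% of its change in bond order, and C9-O7 has made 40% of its change in bond order. At the transition state, C6-C9 and C9-O7 are about equally far along.

In short: a barrier of 75.8 kcal/mol above the separate reactants at B3LYP-D3/TZVP; C6-C9 and C9-O7 equally far along at the transition state.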